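On the drawing `C(=O)(c1cn(c2c(c(c(cc2c1=O)F)N1CC[C@H](C1)C[N:8](CCC[CH2:6][Br:1])CCC#N)OC)C1CC1)O>>C1C[N+:8](C[C@H]2CN(c3c(F)cc4c(=O)c(C(=O)O)cn(c4c3OC)C3CC3)CC2)([CH2:6]C1)CCC#N.[Br-:1]` the forecaster looked to the lone pair of N8. It reasoned that this lone pair should attack C6 from the side opposite bromine.

The change drawn is a ring closure in which an amine displaces bromide from its own chain.

What changes between the two drawings? In the reactant, N8 is a neutral tertiary amine, and C6 carries bromine at the end of a four-carbon chain on N8. In the products, N8 bears a positive formal charge inside a new five-membered ring, and bromide stands apart. The N8-C6 bond forms and the C6-Br1 bond breaks.

How high should the barrier be? The forecaster reasoned that a neutral reactant giving an ion pair would separate charge. It expected that separation to raise the barrier. The forecaster judged N8 a good nucleophile, slightly weakened by the cyanoethyl group. It judged C6 an open primary carbon and bromide a good leaving group. The tether should hold N8 near C6 at a small cost. The forecaster thought that the closing ring would keep nitrogen, carbon and bromine from a straight line, at some cost of its own. The large framework might partly ease the separating charges, helped by the cyano group and the quinolone acid. It concluded that the barrier should lie somewhat below that of a small amine and alkyl bromide pair.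

What should the transition state look like? The forecaster expected C6-Br1 to be strongly stretched there. It reasoned that N8-C6 should remain clearly longer than in the product, because the ring constraint and the good nucleophile would keep it from becoming too short.

What does the calculation say of the barrier?

Behind both energies and geometries stands OrbMol v2, which is a neural network potential.

Counting starts at the starting minimum, with gas-phase electronic energy, unless said otherwise. This step carries a 29.4 kcal/mol barrier. The blind forecast of 23.0 kcal/mol for the barrier came out 6.4 kcal/mol too low. The path began from one starting conformer.

And the balance between the two sides? The computed step comes with a reaction energy of 0.2 kcal/mol from the first minimum to the last, the products staying together as an ion pair.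

How does the new bond look? GFN2-xTB yielded the Wiberg bond orders. The product has N8-C6 measuring 1.51 Å in the path's last minimum. The optimised transition state shows N8-C6 with a bond order of 0.37 at the saddle and an N8-C6 distance of 1.96 Å at the saddle. The guess of 2.08 Å for N8-C6 came out 0.12 Å too long.

And the bond to bromine? The reactant has C6-Br1 of length 1.95 Å at the path's reactant end. The saddle point shows C6-Br1 with a bond order of 0.51 in the transition state and a C6-Br1 distance of 2.56 Å in the transition state. The guess of 2.58 Å for C6-Br1 proved 0.02 Å too long. The potential was trained to match ωB97M-V/def2-TZVPD. The reaction energy is uphill only because nothing solvates the ions in the gas phase: in a polar solvent such a ring closure runs downhill, to the ammonium salt.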